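The bonds that have to be made and broken carry their atom labels in `C[O:6][C:8](N)(N)[CH2:4][CH:7](C)C>>C[O:6][CH2:4][C:8](N)(N)[CH:7](C)C`. In this step a carbon-carbon bond forms, a carbon-oxygen bond forms, a carbon-carbon bond breaks and a carbon-oxygen bond breaks; the steps of its class, steps that start from one molecule, taken from two public data sets and computed anew, all share this pattern of bonds between the same elements. The sorting looks at the changing bonds and at which of them share an atom, at nothing beyond in the molecule; the members hold up to 10 non-hydrogen atoms.

What is the starting molecule? It is an open chain without a ring and without a formal charge. C8 is a saturated carbon with four single bonds: two to amino groups, one to O6 and one to C4. O6 bears a methyl group besides C8, which makes it the oxygen of a methoxy group. C4 is a methylene carbon linking C8 to C7, and C7 is a carbon with one hydrogen and two methyl groups.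

Which bonds change? On the oxygen side, C8-O6 breaks and C4-O6 forms. On the carbon side, C7-C4 breaks and C8-C7 forms.

What shape do the reacting atoms take at the saddle point? C4, C7, C8 and O6 make a ring of four atoms there.

What is new in the product? C8 now bears C7 in place of O6, which leaves it with two nitrogens as its only heteroatoms. C4 now bears O6 in place of C7, and it is the methylene carbon of a methyl ether.

One level throughout, B3LYP-D3(BJ)/def2-SVP, gas phase, geometries and harmonic frequencies included; in this class one molecule passes through the saddle point; each barrier is taken from the minimum at the reactant end of the path. The energy that vibrations keep at absolute zero, the zero-point energy, differs between starting point and saddle point: that difference is added to the electronic barrier. This step's barrier: 84.0 kcal/mol in electronic energy, 79.1 kcal/mol with zero-point energy; the correction is -4.9 kcal/mol. Among 92 steps of this class the correction runs from -5.2 kcal/mol to -3.1 kcal/mol in four cases of five, with -4.3 kcal/mol as its median; the step told here lies inside that range. On a further step of the class take 4.3 kcal/mol off the electronic barrier and keep a margin of 1.2 kcal/mol: that held in at least four of five counted steps. The rule's answer for this step is 79.7 kcal/mol, the calculated barrier 79.1 kcal/mol; they part by 0.6 kcal/mol: inside the margin.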